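`C[Se@@:3](=[O:1])[CH2:5]/[CH:8]=[CH:6]/C1CC1`

What sits on the reacting atoms? Look at the drawing and you find a methyl group and the oxygen O1 on Se3, and a cyclopropyl group on C6: `C[Se@@:3](=[O:1])[CH2:5]/[CH:8]=[CH:6]/C1CC1>>C[Se:3][O:1][C@H:6](C1CC1)[CH:8]=[CH2:5]`.

The step drawn here, read from left to right, is a [2,3]-sigmatropic rearrangement of an allylic sulfoxide or selenoxide (the Mislow-Evans type).

What is the reactant, then? It is an allyl methyl selenoxide: Se3 is a stereocentre and holds the methylene carbon C5, which is joined to the trans double bond between C8 and C6. And the product? It is a selenenate ester: O1 links Se3 to C6, which is now a stereocentre and bears a vinyl group built from C8 and C5. Which bonds change? C6-O1 forms and C5-Se3 breaks. C8-C5 rises to a double bond. C6-C8 drops to a single bond, and Se3-O1 drops to a single bond. At the saddle point, the reacting atoms form a ring of five atoms.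

Every structure stays as optimised in the gas phase; a solvent model changes the energy alone; the barriers told here are electronic energies, all at B3LYP-D3(BJ)/def2-SVP; a barrier is counted from the reactant at its lowest located minimum.

The barrier of this step is 9.0 kcal/mol in the gas phase, 11.7 kcal/mol in a conductor-like polarizable continuum model of acetonitrile; that makes a shift of +2.7 kcal/mol.

Among the steps counted for the class, 157 in all, a median shift of +2.8 kcal/mol is found, and a span of +1.9 kcal/mol to +3.4 kcal/mol for eight of ten; this step belongs to those counted and lies within that span.

For a further step that belongs to this class, the estimate of the barrier in the conductor-like model of acetonitrile is the value in the gas phase plus 2.8 kcal/mol; that estimate has a margin of 0.9 kcal/mol, the span's greatest distance from the median; the margin speaks of the shift alone and leaves open whether the continuum model is right.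

For the step at hand, 9.0 kcal/mol plus 2.8 kcal/mol gives 11.8 kcal/mol; in the conductor-like model of acetonitrile the calculation finds 11.7 kcal/mol; the two lie 0.1 kcal/mol apart, inside the margin; with nothing added the gap would be 2.7 kcal/mol.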